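A: The step as drawn: `C1CC([C:6](/[CH:2]=[CH:5]\[CH3:8])=[O:4])C1>>C1CC(/[C:6](=[CH:2]/[CH:5]=[CH2:8])[OH:4])C1`. On the left, C6 is a carbonyl carbon that carries O4 and a cyclobutyl ring, and its third neighbour is C2. C2 is double-bonded to C5, and C5 carries the methyl carbon C8, which holds H8.

B: And on the right?

A: The former H8 sits on O4. The H8-C8 bond breaks and the H8-O4 bond forms. C8-C5 rises to a double bond, C5-C2 drops to a single bond, C2-C6 rises to a double bond, and C6-O4 drops to a single bond.

B: The step drawn here, read from left to right, is a [1,5] sigmatropic shift of hydrogen from a methyl group, cis to the carbonyl group, to the oxygen of an enone or enal, giving a dienol.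

A: What did the forecaster expect from the structures alone?

B: The forecaster pictured C8 held near O4, and it reasoned that the ring through C8, C5, C2, C6, O4 and H8 could close with ease. It judged that the H8-C8 bond would be largely broken at the saddle point, while the H8-O4 bond would be only partly formed. The forecaster reasoned that this cost would set the barrier. It thought the cyclobutyl ring would be a spectator.

A: And the end of the step?

B: The forecaster reasoned that a carbon-oxygen double bond and a carbon-hydrogen bond would be traded for an oxygen-hydrogen bond and a carbon-carbon double bond. It expected the keto form to be favoured, but it expected the added conjugation of the dienol to pay back part of that. The cyclobutyl group should add a little stabilization to the new alkene. It concluded that the step should run uphill.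

A: Now the calculation. The setting, unless another is named: electronic energy, ωB97M-V/def2-TZVP//B3LYP-D3(BJ)/def2-SVP, the gas phase, with a barrier measured from the reactant at its lowest located minimum. The saddle point stands at a barrier of 30.5 kcal/mol at ωB97M-V/def2-TZVP//B3LYP-D3(BJ)/def2-SVP in the gas phase, in electronic energy, above the reactant at its lowest located minimum.

B: The blind forecast of 34.0 kcal/mol for the barrier in electronic energy above the reactant at its lowest located minimum at ωB97M-V/def2-TZVP//B3LYP-D3(BJ)/def2-SVP in the gas phase lies 3.5 kcal/mol over the calculated value. Is there a second starting point for the count?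

A: Yes, the path's own end, with a barrier of 30.5 kcal/mol at ωB97M-V/def2-TZVP//B3LYP-D3(BJ)/def2-SVP in the gas phase, in electronic energy, above the minimum at the reactant end of the path.

B: And at other levels?

A: Keeping the structures of the saddle point and of the minima on both sides as B3LYP-D3(BJ)/def2-SVP gave them, the barrier in electronic energy above the reactant at its lowest located minimum in the gas phase is 27.8 kcal/mol at B3LYP-D3(BJ)/def2-SVP, 31.4 kcal/mol at B3LYP-D3(BJ)/6-31G(d), 30.2 kcal/mol at M06-2X/6-311+G(d,p), 29.8 kcal/mol at M06-2X/def2-TZVP and 30.5 kcal/mol at ωB97M-V/def2-TZVP.

B: Measured against the geometry's own level?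

A: Going from B3LYP-D3(BJ)/def2-SVP to B3LYP-D3(BJ)/6-31G(d)//B3LYP-D3(BJ)/def2-SVP, in electronic energy in the gas phase, raises the barrier, counted from the reactant at its lowest located minimum, by 3.6 kcal/mol. Next, going from B3LYP-D3(BJ)/def2-SVP to M06-2X/6-311+G(d,p)//B3LYP-D3(BJ)/def2-SVP, in electronic energy in the gas phase, raises the barrier, counted from the reactant at its lowest located minimum, by 2.4 kcal/mol. Then, going from B3LYP-D3(BJ)/def2-SVP to M06-2X/def2-TZVP//B3LYP-D3(BJ)/def2-SVP, in electronic energy in the gas phase, raises the barrier, counted from the reactant at its lowest located minimum, by 2.0 kcal/mol.

B: Where does the step lead?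

A: The step has a reaction energy of 9.6 kcal/mol at ωB97M-V/def2-TZVP//B3LYP-D3(BJ)/def2-SVP in the gas phase, in electronic energy, between the reactant and the product, each at its lowest located minimum. The blind forecast of 8.0 kcal/mol for the reaction energy in electronic energy between the reactant and the product, each at its lowest located minimum at ωB97M-V/def2-TZVP//B3LYP-D3(BJ)/def2-SVP in the gas phase lies 1.6 kcal/mol under the calculated value and counts as a hit. The path has a reaction energy of 9.7 kcal/mol at ωB97M-V/def2-TZVP//B3LYP-D3(BJ)/def2-SVP in the gas phase, in electronic energy, between the minima at the two ends of the path. The path also has a reaction energy of 10.5 kcal/mol at B3LYP-D3(BJ)/def2-SVP in the gas phase, in electronic energy, between the minima at the two ends of the path.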